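The question is how the step `CC(=O)OC[C:5](=O)[O:1]/[CH:3]=[N:9]/C>>CC(=O)OC[C:5](=O)[N:9](C)[CH:3]=[O:1]` runs from its reactant end to its product end: where its transition state lies and how its bonds change relative to each other.

On the left, C5 is a carbonyl carbon with three neighbours: its doubly bonded oxygen, O1 and a methylene carbon. That methylene carbon bears an acetoxy group, and both stand unchanged on the two sides of the arrow. O1 links C5 to C3, a carbon that carries one hydrogen. C3 stands double-bonded to N9, and N9 carries a methyl group. Neither molecule as drawn contains a ring.

On the right, N9 carries three groups: the methyl group, C3 and C5. C3 keeps its hydrogen and has O1 as a doubly bonded oxygen, so this end of the molecule is a formyl group. The oxygen doubly bonded to C5 stays on C5.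

Comparing the two sides, N9-C5 forms and O1-C5 breaks. C3-O1 rises to a double bond, and C3-N9 drops to a single bond. Four atoms thus take part in the drawn changes: C3, O1, C5 and N9. C5 leaves O1 and ends up on N9, while C3 stays bonded to both of them.

The step drawn here, read from left to right, is a Mumm rearrangement.

From here on the path itself is the subject. The level is B3LYP-D3(BJ)/def2-SVP in the gas phase and the energies are given in electronic energy, unless something else is named; a barrier is counted from the minimum at the reactant end of the path. By bond order is meant the Wiberg bond order in the IAO basis, by charge the IAO charge.

The atoms to look at are C5 and its two partners, N9 and O1. At 26% of the stretch of the path in which the bonds change the electronic energy at B3LYP-D3(BJ)/def2-SVP in the gas phase is 11.8 kcal/mol above the minimum at the reactant end of the path, with N9-C5 at 2.21 Å (bond order 0.11), O1-C5 at 1.46 Å (0.82).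

Where does the transition state lie? The transition state lies at 41% of the stretch of the path in which the bonds change. How high does it stand? The calculation finds a barrier of 19.3 kcal/mol in electronic energy above the minimum at the reactant end of the path at B3LYP-D3(BJ)/def2-SVP in the gas phase. Beside it stands a barrier of 20.7 kcal/mol in electronic energy above the minimum at the reactant end of the path at ωB97M-V/def2-TZVP//B3LYP-D3(BJ)/def2-SVP in the gas phase.

Along the path the bonds change in one stage. Do O1-C5 and N9-C5 change together, or one after the other? Along the path O1-C5 and N9-C5 change together.

Where do N9, C5 and O1 stand beyond the transition state? At 50% of the stretch of the path in which the bonds change the electronic energy at B3LYP-D3(BJ)/def2-SVP in the gas phase is 14.0 kcal/mol above the minimum at the reactant end of the path, with N9-C5 at 1.70 Å (bond order 0.67), O1-C5 at 1.96 Å (0.26).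

The point at 50% of that stretch is not the path's end: its energy stands 36.1 kcal/mol above the minimum at the product end of the path. The step comes with a reaction energy in electronic energy between the minima at the two ends of the path at B3LYP-D3(BJ)/def2-SVP in the gas phase that comes to -22.1 kcal/mol.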